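`Cl[C:2]#[N+:4][O-:6].CC[C:1](C)=[CH2:3]`

The bonds change in a ring of five reacting atoms at the saddle point: C1, C2, N4, O6 and C3. Three of them come from `[O-][N+]#CCl`, written with labels as `Cl[C:2]#[N+:4][O-:6]`, where the chlorine sits on C2, N4 carries the formal positive charge and O6 the formal negative one. The other two come from the alkene `C=C(C)CC`, written with labels as `CC[C:1](C)=[CH2:3]`; here C1 bears a methyl and an ethyl group, and C3 is the methylene end. The whole step is `Cl[C:2]#[N+:4][O-:6].CC[C:1](C)=[CH2:3]>>CC[C@:1]1(C)[C:2](Cl)=[N:4][O:6][CH2:3]1`.

Read off the drawn structures, two bonds form. C2-C1 forms between the chlorine-bearing carbon and the substituted alkene carbon. O6-C3 forms between the oxygen and the methylene end. Within the partners, C2-N4 is drawn triple in the reactant and double in the product, and C1-C3 drops to a single bond. The product `CC[C@@:1]1(C)[CH2:3][O:6][N:4]=[C:2]1Cl` is thus a five-membered heterocycle in which C1 has become a quaternary stereocentre.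

Two questions remain open once the bonds are assigned. How high is the saddle point above the two free molecules, and what energy separates the two sides of the equation? A third question concerns the number itself: by how much does it differ when other levels are applied to the same stationary points? Before any energy is quoted the convention must be fixed: the level is B3LYP-D3(BJ)/def2-SVP in the gas phase and the energies are given in electronic energy, unless something else is named; a barrier is counted from the separated molecules. The saddle point and the minima on both sides were optimised at that level, and every other level enters as a single point on those structures.

At the geometry's own level the calculation finds a barrier of 6.2 kcal/mol in electronic energy above the separated molecules at B3LYP-D3(BJ)/def2-SVP in the gas phase. The ring closure comes with a reaction energy in electronic energy between the separate, relaxed molecules of the two sides at B3LYP-D3(BJ)/def2-SVP in the gas phase that comes to -53.4 kcal/mol.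

The next level keeps the basis set of the optimisation. The result is a barrier of 10.8 kcal/mol in electronic energy above the separated molecules at ωB97X-D/def2-SVP//B3LYP-D3(BJ)/def2-SVP in the gas phase. As a shift, set against B3LYP-D3(BJ)/def2-SVP, ωB97X-D/def2-SVP//B3LYP-D3(BJ)/def2-SVP raises the barrier, counted from the separated molecules, by 4.6 kcal/mol, both in electronic energy in the gas phase. For the two sides of the equation, this level yields a reaction energy in electronic energy between the separate, relaxed molecules of the two sides at ωB97X-D/def2-SVP//B3LYP-D3(BJ)/def2-SVP in the gas phase that comes to -59.6 kcal/mol.

The remaining two levels share a functional and are taken one basis set after the other. Computed with the one, the step has a barrier of 10.5 kcal/mol in electronic energy above the separated molecules at M06-2X/6-31G(d)//B3LYP-D3(BJ)/def2-SVP in the gas phase. Here set against B3LYP-D3(BJ)/def2-SVP, M06-2X/6-31G(d)//B3LYP-D3(BJ)/def2-SVP raises the barrier, counted from the separated molecules, by 4.3 kcal/mol, both in electronic energy in the gas phase. The accompanying quantity is a reaction energy in electronic energy between the separate, relaxed molecules of the two sides at M06-2X/6-31G(d)//B3LYP-D3(BJ)/def2-SVP in the gas phase that comes to -65.0 kcal/mol.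

With the other basis set the single points furnish a barrier of 11.2 kcal/mol in electronic energy above the separated molecules at M06-2X/6-311+G(d,p)//B3LYP-D3(BJ)/def2-SVP in the gas phase. For the product side they furnish a reaction energy in electronic energy between the separate, relaxed molecules of the two sides at M06-2X/6-311+G(d,p)//B3LYP-D3(BJ)/def2-SVP in the gas phase that comes to -61.5 kcal/mol. In terms of the shift, set against B3LYP-D3(BJ)/def2-SVP, M06-2X/6-311+G(d,p)//B3LYP-D3(BJ)/def2-SVP raises the barrier, counted from the separated molecules, by 5.0 kcal/mol, both in electronic energy in the gas phase.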